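The bonds to be made and changed stand in the labelled reaction `C[C:3](Cl)=[C:9]=O.FC(F)(F)C=[C:6]=[O:5]>>C[C@@:3]1(Cl)[C:9](=O)[O:5]/[C:6]1=C\C(F)(F)F`: C3-C6 and C9-O5 form, while C3-C9 and C6-O5 each drop to a single bond. As drawn, from left to right, this step is a [2+2] cycloaddition of two ketenes to a 4-alkylidene beta-lactone (the diketene type). The chlorinated ketene, `C[C:3](Cl)=[C:9]=O`, has a chain of two double bonds running from C3 through C9 to an unlabelled oxygen atom. C3 is the substituted end of that chain and carries a methyl group and a chlorine atom, and C9 is its central carbon. The fluorinated ketene, `FC(F)(F)C=[C:6]=[O:5]`, has a chain of the same kind, running from an unlabelled carbon through C6 to O5. The unlabelled carbon carries one hydrogen atom and a trifluoromethyl group, C6 is the central carbon, and O5 is the terminal oxygen. Neither reactant contains a ring or a stereocentre as drawn. The two ketenes react through different bonds of their chains. In the chlorinated ketene the reacting bond is C3-C9, which joins the substituted end to the central carbon, and the double bond from C9 to the unlabelled oxygen remains. In the fluorinated ketene the reacting bond is C6-O5, which joins the central carbon to the terminal oxygen, and the double bond from C6 to the unlabelled carbon remains. The new ring of the product has four atoms: C3, C9, O5 and C6. C3 is a saturated ring carbon and a stereocentre, bearing the methyl group and the chlorine atom. C9 is the ring carbonyl carbon, O5 is the ring oxygen, and C6 bears the exocyclic double bond to the carbon with the trifluoromethyl group. Both barriers are electronic energies in the gas phase, counted from the separated molecules, on geometries from B3LYP-D3(BJ)/def2-SVP. -1.0 kcal/mol: by so much this step's barrier moves from M06-2X/def2-TZVP, 15.8 kcal/mol, to ωB97M-V/def2-TZVP, 14.8 kcal/mol. For that change the class's median is -0.9 kcal/mol over 266 steps computed alike; eight of ten lie between -1.8 kcal/mol and -0.3 kcal/mol; this step lies inside that span. A next step of this class computed alike: its barrier at M06-2X/def2-TZVP plus the class's median, give or take 0.9 kcal/mol, is what to expect at ωB97M-V/def2-TZVP: it held in eight of ten or more of these steps. This step's own sum, 14.9 kcal/mol, misses its barrier at ωB97M-V/def2-TZVP by 0.1 kcal/mol: within the allowance.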